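How much does the barrier of this step depend on the level of theory?

Begin with the ring of atoms in which the bonds change. In `C1C[C:5](=[CH2:2])[C:9]1=[CH2:6].c1cncc(C[CH:1]=[O:7])c1>>c1cncc(C[C@H:1]2[CH2:6][C:9]3=[C:5](CC3)[CH2:2][O:7]2)c1`, the reacting atoms at the saddle point form a ring of six, running C1, C6, C9, C5, C2, O7 and back to C1, and the saddle point is exo.

Read the two partners from their structures. In `[CH2:6]=[C:9]1CC[C:5]1=[CH2:2]`, a four-membered ring carries two methylene ends on neighbouring ring carbons: C2 on C5 and C6 on C9. In `[O:7]=[CH:1]Cc1cccnc1`, the carbonyl carbon C1 holds the double bond to O7 and is linked through a methylene group to a pyridine ring.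

The step drawn here, read from left to right, is a hetero-Diels-Alder reaction of a diene with a heterodienophile.

Two bonds form. C6-C1 forms, and C2-O7 forms. C9-C5 rises to a double bond. C6-C9 drops to a single bond, C5-C2 drops to a single bond, and C1-O7 drops to a single bond. A new ring closes through O7 in `c1cncc(C[C@H]2CC3=C(CC3)CO2)c1`, and the four-membered ring stays.

The saddle point and the minima on both sides were optimised at B3LYP-D3(BJ)/def2-SVP, and every other level in this answer is a single point on those geometries. How high does the step stand above the separated molecules? What does each of the other levels do to that number?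

For a start, here the level is B3LYP-D3(BJ)/def2-SVP in the gas phase, energies are told in electronic energy and a barrier is measured from the separated molecules, save where something else is named.

Take the shifts in turn. Change the basis set alone, and in electronic energy in the gas phase, the change from B3LYP-D3(BJ)/def2-SVP to B3LYP-D3(BJ)/def2-TZVP//B3LYP-D3(BJ)/def2-SVP raises the barrier, counted from the separated molecules, by 3.9 kcal/mol. Now change the functional and the basis set: in electronic energy in the gas phase, the change from B3LYP-D3(BJ)/def2-SVP to M06-2X/6-31G(d)//B3LYP-D3(BJ)/def2-SVP raises the barrier, counted from the separated molecules, by 1.9 kcal/mol. The next level keeps that new functional and takes the basis set of the opening shift: in electronic energy in the gas phase, the change from B3LYP-D3(BJ)/def2-SVP to M06-2X/def2-TZVP//B3LYP-D3(BJ)/def2-SVP raises the barrier, counted from the separated molecules, by 5.7 kcal/mol. One functional remains, with that same basis set: in electronic energy in the gas phase, the change from B3LYP-D3(BJ)/def2-SVP to PBE0-D3(BJ)/def2-TZVP//B3LYP-D3(BJ)/def2-SVP moves the barrier, counted from the separated molecules, by 0.4 kcal/mol: the two values count as about the same.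

With the shifts told, turn to the barriers themselves, in the same order of levels. In the calculation, the barrier in electronic energy above the separated molecules in the gas phase, always with the saddle point and the minima on both sides as optimised at B3LYP-D3(BJ)/def2-SVP, comes to 18.0 kcal/mol at B3LYP-D3(BJ)/def2-SVP, 21.9 kcal/mol at B3LYP-D3(BJ)/def2-TZVP, 19.9 kcal/mol at M06-2X/6-31G(d), 23.7 kcal/mol at M06-2X/def2-TZVP and 18.4 kcal/mol at PBE0-D3(BJ)/def2-TZVP.

Now the reaction energies, in that order again. The geometry's own level has a reaction energy that comes to -24.0 kcal/mol in electronic energy between the separate, relaxed molecules of the two sides at B3LYP-D3(BJ)/def2-SVP in the gas phase. Beside it stands a reaction energy that comes to -17.1 kcal/mol in electronic energy between the separate, relaxed molecules of the two sides at B3LYP-D3(BJ)/def2-TZVP//B3LYP-D3(BJ)/def2-SVP in the gas phase. The next level brings a reaction energy that comes to -31.2 kcal/mol in electronic energy between the separate, relaxed molecules of the two sides at M06-2X/6-31G(d)//B3LYP-D3(BJ)/def2-SVP in the gas phase. After it comes a reaction energy that comes to -25.8 kcal/mol in electronic energy between the separate, relaxed molecules of the two sides at M06-2X/def2-TZVP//B3LYP-D3(BJ)/def2-SVP in the gas phase. The remaining level carries a reaction energy that comes to -28.0 kcal/mol in electronic energy between the separate, relaxed molecules of the two sides at PBE0-D3(BJ)/def2-TZVP//B3LYP-D3(BJ)/def2-SVP in the gas phase.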